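Groups at the reacting atoms, read off the drawing: `C=[C:4]1[O:6][C:3](=O)[C@@:8]1(C)COC(C)=O>>C=[C:4]=[O:6].CC(=O)OC[C:8](C)=[C:3]=O`. The step drawn here, read from left to right, is a [2+2] cycloreversion of a 4-alkylidene beta-lactone to two ketenes.

The reactant holds a four-membered lactone ring made of C3, O6, C4 and C8. C4 carries the exocyclic methylene group and is bonded to the ring oxygen O6. C3 is the ring carbonyl carbon, bonded to O6 on one side and to C8 on the other. C8 bears a methyl group and an acetoxymethyl group, and its other two bonds are the ring bonds to C3 and C4. Two ring bonds that share no atom are the ones to watch: C8-C4 breaks and C3-O6 breaks. C8-C3 rises to a double bond, and O6-C4 rises to a double bond. C4 and O6 end up in `C=C=O`, the unsubstituted ketene. C8 and C3 end up in `CC(=O)OC[C:8](C)=[C:3]=O`, a ketene with the methyl and acetoxymethyl groups on C8. C8 is a stereocentre in the reactant and none in this product.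

No structure was relaxed in a solvent model: each such model acts on the gas-phase geometries as they are; barriers are told in electronic energy, at B3LYP-D3(BJ)/def2-SVP; as its zero a barrier has the reactant at its lowest located minimum. The barrier of this step is 45.6 kcal/mol in the gas phase, 40.9 kcal/mol in a conductor-like polarizable continuum model of acetonitrile, and the shift is -4.7 kcal/mol. Among the steps counted for the class, 55 in all, a median shift of -4.7 kcal/mol is found, and a span of -7.1 kcal/mol to -2.9 kcal/mol for eight of ten; this step, itself counted, lies within that span. Turning to a further step of this class, the barrier in the gas phase less 4.7 kcal/mol serves as the estimate of the one in the conductor-like model of acetonitrile, the margin being 2.4 kcal/mol (so far does the span reach from its median); the margin takes up the spread of the shift: how near a continuum model comes to a real solvent is another matter; more than half of the median shift is margin here (2.4 kcal/mol of 4.7 kcal/mol): the direction carries to a further step, the size much less so. Put to this step, the rule gives 45.6 kcal/mol less 4.7 kcal/mol, or 40.9 kcal/mol: to the tenth the barrier computed in the conductor-like model of acetonitrile; had nothing been taken off, 4.7 kcal/mol would lie between the two.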